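How far along its path does the saddle point lie in `O=[C:4]=[CH:7]Cl.c1ccc(CC[CH:5]=[O:2])cc1>>O=[C:4]1[C@H:7](Cl)[C@H:5](CCc2ccccc2)[O:2]1`, and where does that stand among steps of its kind?

Let us start with the bonds. C7-C5 forms, and it joins the two molecules through carbon. C4-O2 forms, and it joins them through oxygen. C7-C4 drops to a single bond, and C5-O2 drops to a single bond. Those are all four changes, and each of the four labelled atoms takes part in two of them.

The step drawn here, read from left to right, is a [2+2] cycloaddition of a ketene with a carbonyl compound to a beta-lactone.

Now take the molecules one at a time, reading only what is drawn. The first reactant is `O=[C:4]=[CH:7]Cl`, a ketene with a chlorine on it. Along its chain, an unlabelled oxygen is double-bonded to C4, and C4 is double-bonded to C7, so C4 stands between two double bonds. C4 bears no other group. C7 bears the chlorine and one hydrogen. The chlorine therefore stands directly on a reacting atom, the carbon that gains the new bond to C5.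

The second reactant is `[O:2]=[CH:5]CCc1ccccc1`, an aldehyde. O2 is its carbonyl oxygen, with nothing else on it, and C5 is its carbonyl carbon. C5 bears one hydrogen and a chain of two methylene groups that ends in a phenyl ring. Those two methylene groups separate the phenyl ring from C5, so the ring stands on no reacting atom and next to none.

The product is `O=[C:4]1[O:2][C@@H:5](CCc2ccccc2)[C@H:7]1Cl`. Walk round its ring: C4 to O2, O2 to C5, C5 to C7, and C7 back to C4. That makes a four-membered ring of one oxygen and three carbons. C4 remains double-bonded to the unlabelled oxygen that it had in the ketene, and it now has O2 as a neighbour as well. C7 still bears its chlorine and its hydrogen, and its ring neighbours are C4 and C5. C5 still bears its hydrogen and its chain, and its ring neighbours are O2 and C7. The chlorine and the chain thus stand on adjacent ring carbons. Both C7 and C5 are drawn as stereocentres, each with a defined configuration. The carbon-chlorine bond, the methylene chain and the phenyl ring appear unchanged on both sides of the arrow.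

At B3LYP-D3(BJ)/def2-SVP in the gas phase: electronic energies, counted from the complex of the two partners; a bond's progress is the share made of its change in Wiberg bond order between the path's two ends. The barrier comes to 22.0 kcal/mol, the reaction energy to -28.8 kcal/mol. At the saddle point C7-C5 measures 2.36 Å (bond order 0.26) and C4-O2 measures 1.77 Å (bond order 0.44). At the saddle point the two forming bonds have come 34% of their way on the mean; its class, 342 steps computed alike, has a median of 34%, with eight of ten from 29% to 41%: this step lies inside that span. These steps split at their median reaction energy, -30.7 kcal/mol: the more downhill half has its saddle points at a median of 32%, the other half at 36%: 4 points apart, the more downhill half the less far along, but step by step the tie is weak (a correlation of +0.33 between reaction energy and progress; under +0.50): in this class the two halves do not part clearly; this step is of the less downhill half. Beside two other classes computed alike, from the most downhill on, each with its median reaction energy and the median of how far the bonds have come at its saddle points: an addition of a singlet carbene to an alkyne (a cyclopropene forms), 45 steps: -66.8 kcal/mol, 26%; this step's class, 342 steps: -30.7 kcal/mol, 34%; a four-electron ring opening of a 1-azetine, 284 steps: -6.2 kcal/mol, 46%. On a next step of this step's class allow for 7 points to either side of the class's median: eight of ten or more of its steps lie within that.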